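`C1CC([C:4]2([N+:3](=[O:8])[O-:2])CCCC[CH2:1]2)C1>>[O:8]=[N:3][OH:2].C1CC([C:4]2=[CH:1]CCCC2)C1`

`CC(=O)OC[C:4]1([N+:3](=[O:8])[O-:2])CCCC[CH2:1]1>>CC(=O)OC[C:4]1=[CH:1]CCCC1.[N:3](=[O:8])[OH:2]`

The two reactions drawn here belong to one class: read from left to right, each is a five-centre loss of nitrous acid from a nitroalkane.

The single change between the two structures is the group on C4: a cyclobutyl ring, bonded through one of its ring carbons, in the cyclobutyl member, and a methylene bearing the single-bonded oxygen of an acetate ester in the acetoxymethyl member. Each reactant is a cyclohexane in which one ring carbon, C4, carries both that group and a nitro group. The nitro group is attached through N3, which bears O2 and O8. C1 is a ring carbon adjacent to C4 and carries H1, the hydrogen that is transferred. The drawn changes are the same in both reactions: H1-O2 forms, while H1-C1 and C4-N3 break. In the drawing, C1-C4 rises to a double bond. The varied group is thus attached directly to a reacting atom, and its own bond to C4 stays intact in the drawing. The products of each reaction are nitrous acid, with N3 bonded to O2 and O8 and with the former H1 on O2, and a cyclohexene whose ring double bond joins C1 and C4, with the cyclobutyl or acetoxymethyl group still on C4.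

Electronic energy and the level B3LYP-D3(BJ)/def2-SVP apply to every barrier here; the zero of both barriers is the reactant at its lowest located minimum; each structure is the one optimised in the gas phase, with the solvent model added by a single-point calculation; two barriers that lie 1.0 kcal/mol or less apart count as too close to call.

In the gas phase the barrier is 46.6 kcal/mol for the cyclobutyl member and 44.7 kcal/mol for the acetoxymethyl member: the two lie 1.9 kcal/mol apart, and the acetoxymethyl member has the lower barrier.

The cyclobutyl member's barrier stands at 45.3 kcal/mol and the acetoxymethyl member's at 44.7 kcal/mol in a conductor-like polarizable continuum model of acetonitrile: 0.6 kcal/mol apart, and so too close to call.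

Going from the gas phase to the conductor-like model of acetonitrile, the barrier of the cyclobutyl member moves by -1.3 kcal/mol, that of the acetoxymethyl member by 0.0 kcal/mol; the gap, the acetoxymethyl member's barrier less the cyclobutyl member's, goes from -1.9 kcal/mol to -0.6 kcal/mol: a move of 1.3 kcal/mol.

Taking the counted pairs of the class together, 88 pairs of 93 reactions, a single barrier moves by a median of 0.4 kcal/mol, the gap of a pair by a median of 0.5 kcal/mol, signs left aside; eight of ten gaps stay within 1.0 kcal/mol; where the gap is called in the gas phase, in 46 pairs, the order holds in the conductor-like model of acetonitrile in 40, turns in none and is too close to call in 6; this pair is one of those counted.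

As for a further pair of this class, carry the gap over from the gas phase to the conductor-like model of acetonitrile unchanged and allow 1.0 kcal/mol, which covers eight cases of ten; a barrier's own median move, 0.4 kcal/mol, does not exceed a gap's 0.5 kcal/mol; what is counted is what the change of medium does to a pair's gap, not the error of the continuum model.

Worked on this pair: a move of 1.3 kcal/mol, beyond the allowance of 1.0 kcal/mol; the pair's order, called in the gas phase, comes too close to call in the conductor-like model of acetonitrile.

How often such an estimate holds was counted on some computed cases of the class; for further cases it may hold less often.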